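Start with what is drawn. The reactant `C/[CH:7]=[C:1](\C)[N:4]=[C:3]=O` is an alkene that carries an isocyanate group. C1 bears a methyl group and the nitrogen N4; its alkene partner C7 bears a methyl group and one hydrogen. N4 is double-bonded to the carbon C3, and C3 is double-bonded to oxygen. The product `C[C@H:7]1[N:4]2[C:3](=O)[C@@:1]21C` holds the same atoms in a bicyclic frame. C3 is still a carbonyl carbon there, but it is now joined to C1 as well as to N4. C7 is now joined to N4 as well as to C1.

Two bonds are made in this one step. C1-C3 forms, and C7-N4 forms. The alkene bond C1-C7 drops to a single bond, and N4-C3 drops to a single bond too. The product therefore has two three-membered rings that share the C1-N4 bond. At the saddle point the reacting atoms form a ring of four atoms.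

For someone who wants to know what such a closure costs, the questions are plain. How high is the climb from the open isocyanate to the saddle point? How much does that height move when the same structures are scored with another functional? And where does the bicyclic product lie against the reactant?

A word on the bookkeeping comes before any energy: barriers are counted from the minimum at the reactant end of the path; unless something else is named they are given in electronic energy, in the gas phase, at B3LYP-D3(BJ)/def2-SVP.

For the height of the climb, with the saddle point and the minima on both sides kept as optimised at B3LYP-D3(BJ)/def2-SVP, the barrier in electronic energy above the minimum at the reactant end of the path in the gas phase comes to 73.5 kcal/mol at B3LYP/def2-SVP, 69.0 kcal/mol at M06-2X/def2-TZVP, 67.0 kcal/mol at ωB97M-V/def2-TZVP and 73.0 kcal/mol at B3LYP-D3(BJ)/def2-SVP.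

Next comes the other end of the path. For the geometry's own functional the calculation gives a reaction energy of 49.0 kcal/mol in electronic energy between the minima at the two ends of the path at B3LYP-D3(BJ)/def2-SVP in the gas phase. With the dispersion term left out it gives a reaction energy of 49.1 kcal/mol in electronic energy between the minima at the two ends of the path at B3LYP/def2-SVP//B3LYP-D3(BJ)/def2-SVP in the gas phase. The next functional gives a reaction energy of 42.4 kcal/mol in electronic energy between the minima at the two ends of the path at M06-2X/def2-TZVP//B3LYP-D3(BJ)/def2-SVP in the gas phase. The last one gives a reaction energy of 42.0 kcal/mol in electronic energy between the minima at the two ends of the path at ωB97M-V/def2-TZVP//B3LYP-D3(BJ)/def2-SVP in the gas phase.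

Now the shifts in the climb, in the same order. According to the calculation, at B3LYP-D3(BJ)/def2-SVP, in electronic energy, the D3(BJ) dispersion term moves the barrier, counted from the minimum at the reactant end of the path, by 0.5 kcal/mol, which counts as about the same. For the next functional, going from B3LYP-D3(BJ)/def2-SVP to M06-2X/def2-TZVP//B3LYP-D3(BJ)/def2-SVP, in electronic energy in the gas phase, lowers the barrier, counted from the minimum at the reactant end of the path, by 4.0 kcal/mol. For the last one, going from B3LYP-D3(BJ)/def2-SVP to ωB97M-V/def2-TZVP//B3LYP-D3(BJ)/def2-SVP, in electronic energy in the gas phase, lowers the barrier, counted from the minimum at the reactant end of the path, by 6.0 kcal/mol.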